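Begin with the rings, and follow how they are joined. In `[cH:3]1[c:5]([c:1](ccc1)F)-[c:4]1[n:2](-[c:7]2ccc(OCCCCCC)cc2)cn[n:6]1`, compound P, a triazole ring holds a hexyloxyphenyl ring on N2 and a fluorophenyl ring on C4, the link being C4-C5. In `c1ccc[c:15](-[c:11]2c(Br)c([n:13][n:17]2-[c:18]2[c:9]([F:10])ccc[cH:14]2)C(NCc2ccccc2OCC(F)(F)F)=O)[cH:12]1`, compound Q, a pyrazole ring holds a fluorophenyl ring on N17, the link being N17-C18, and a phenyl ring on C11, while a bromine atom and an amide group sit further round that ring. Each shows the passage of two linked aromatic rings through one plane. What is alike at the moving part? In both, the axis links an azole ring to a benzene ring that carries fluorine on one flank. What differs there? The azole end of the axis is carbon C4 in compound P and nitrogen N17 in compound Q. Behind both geometries and energies stands OrbMol v2, a neural network potential.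

Take compound P first, and start with the neighbours. Who are they? Around C4-C5 of compound P, N2 bears an aryl ring, N6 is bare, C1 bears a fluorine and C3 bears a hydrogen. And at the crossing? Going through the plane brings N2 of compound P past C3 and N6 past C1. How far must the rings turn? The twist of one ring against the other of compound P reads 0° at the top of the barrier, against about 60° in the starting form and about 55° in the final form. How tight is the passage? Where N2 of compound P passes C3, the nearest approach is C7···H3 at 2.32 Å. The group joined through C7-N2 of compound P turns as well.

Now compound Q, and you ask the same questions in the same order. Around N17-C18 of compound Q, C9 bears a fluorine, C14 bears a hydrogen, C11 bears an aryl ring and N13 is bare. At the top of the barrier C11 of compound Q faces C14 and N13 faces C9. The torsion C11-N17-C18-C9 of compound Q is 180° at the top of the barrier. In the starting form the angle between the two ring planes of compound Q is about 55°, at the top of the barrier 0°, in the final form about 60°. Where C11 of compound Q passes C14, the nearest approach is C15···H14 at 2.26 Å. At the top of the barrier, where N13 of compound Q meets C9, N13···F10 is down to 2.55 Å. At the top of the barrier N17-C18 of compound Q comes to 1.43 Å; it is 1.42 Å in the starting form and 1.42 Å in the final form. C11-C15 of compound Q turns as well on the way.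

Here you turn from the geometry to the energy scale. The scale is gas-phase electronic energy, from the starting minimum. Your profiles give a climb of 3.8 kcal/mol to the saddle point for compound P and a climb of 8.9 kcal/mol to the saddle point for compound Q. Each barrier comes from one starting conformer only. The end of compound P lies at 0.0 kcal/mol against the start, which counts as level. The potential imitates ωB97M-V/def2-TZVPD. Counted from the start, the final form of compound Q is 1.0 kcal/mol higher. Add to this a barrier of 7.9 kcal/mol for the way back of compound Q. The barrier of compound Q is 5.1 kcal/mol higher than that of compound P. Read that comparison with care, and keep both drawings in front of you. A single way over the top was computed for each molecule, and more may exist. Then return to the drawings, and look at the groups far from each axis. These molecules differ in more than the groups beside the axis.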